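What happens in this step, and how high is its barrier?

Start with what the drawing puts on and next to the reacting atoms: `CO[C:4]([O:8][C@@H:7](C(C)(C)C)[CH:2]=[CH2:1])=[CH2:5]>>CO[C:4](=[O:8])[CH2:5][CH2:1]/[CH:2]=[CH:7]/C(C)(C)C`. As drawn, from left to right, this step is a Claisen-type [3,3]-sigmatropic rearrangement of an allyl vinyl or allyl aryl ether, sulfide or amine.

In the reactant, C4 carries three groups: the methoxy group, the oxygen O8 and, by a double bond, the methylene end C5. O8 links C4 to C7. C7 is a stereocentre as drawn: it bears one hydrogen, a tert-butyl group, O8 and C2. C2 bears one hydrogen and is joined by a double bond to C1, the other methylene end. The two methylene ends, C5 and C1, are the atoms that meet. Count along the chain from one to the other: C5, C4, O8, C7, C2, C1, six atoms. In the calculation these reacting atoms form a ring of six atoms at the saddle point, in a boat shape.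

Now take the bonds one at a time. C1-C5 forms, a new carbon-carbon bond between the two methylene ends. O8-C7 breaks. On the oxygen side, C4-O8 rises to a double bond, and C4-C5 drops to a single bond. On the other side, C2-C7 rises to a double bond, and C1-C2 drops to a single bond.

New in the product, `CO[C:4](=[O:8])[CH2:5][CH2:1]/[CH:2]=[CH:7]/C(C)(C)C`, is an ester group at C4, with O8 as its carbonyl oxygen beside the methoxy group. C5 and C1 are now two methylene groups in a row. The double bond C2-C7 is drawn trans. C7 now bears one hydrogen and the tert-butyl group on that double bond, and it is a stereocentre in the reactant alone.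

On geometries from B3LYP-D3(BJ)/def2-SVP throughout: electronic energies in the gas phase, with barriers from the reactant at its lowest located minimum. This step's barrier reads 22.0 kcal/mol at B3LYP-D3(BJ)/def2-SVP and 20.5 kcal/mol at B3LYP-D3(BJ)/def2-TZVP, a move by -1.5 kcal/mol. Over 2,091 steps of the class, computed alike, that change has a median of -1.3 kcal/mol; its middle eight tenths run from -2.2 kcal/mol to -0.1 kcal/mol: this step lies inside that span. A next step of this class computed alike: its barrier at B3LYP-D3(BJ)/def2-SVP plus the class's median, give or take 1.2 kcal/mol, is what to expect at B3LYP-D3(BJ)/def2-TZVP: it held in eight of ten or more of these steps. For this step the sum is 20.7 kcal/mol and the barrier at B3LYP-D3(BJ)/def2-TZVP 20.5 kcal/mol: 0.2 kcal/mol apart, within the allowance.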